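The 3-furyl member: `CCC[C:2]#[N+:7][S-:9].c1cc([CH:5]=[CH2:6])co1>>CCC[C:2]1=[N:7][S:9][CH2:6][C@@H:5]1c1ccoc1`. The methylthio member: `CCC[C:2]#[N+:7][S-:9].CS[CH:5]=[CH2:6]>>CCC[C:2]1=[N:7][S:9][CH2:6][C@@H:5]1SC`. Each of the two reactions drawn here, read from left to right, is a 1,3-dipolar cycloaddition of a nitrile sulfide to an alkene.

One thing changes between the two drawings: the group on C5. In the 3-furyl member it is a furan ring, five-membered with one oxygen, attached through a ring carbon that has one further ring carbon between it and the oxygen. In the methylthio member it is a sulfur atom bonded to C5 and carrying a methyl group. The nitrile sulfide is the same molecule in both: a propyl chain on C2, a triple bond C2-N7, a formal positive charge on N7 and a formal negative charge on the terminal S9. Each alkene has its double bond between C5 and C6, with C6 a bare methylene end and C5 bearing one hydrogen besides the varied group. Two bonds form, C2-C5 and S9-C6. C5-C6 drops to a single bond, and C2-N7 drops to a double bond. No bond breaks. The varied group therefore stands directly on an atom that takes a new bond. Each product holds a five-membered ring. That ring runs C2, N7, S9, C6, C5, and C5 is drawn as a stereocentre.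

For either member a barrier is the height above the separated molecules; every barrier below is an electronic energy at B3LYP-D3(BJ)/def2-SVP; the geometries come from the gas phase for both media; no lower barrier is named where the two lie within 1.0 kcal/mol. In the gas phase one finds a barrier of 2.3 kcal/mol for the 3-furyl member and of 5.6 kcal/mol for the methylthio member; the gap is 3.3 kcal/mol, and the lower barrier is the 3-furyl member's. In a conductor-like polarizable continuum model of toluene the calculation gives 4.6 kcal/mol for the 3-furyl member and 7.7 kcal/mol for the methylthio member: the 3-furyl member has the lower barrier, by 3.1 kcal/mol. From the gas phase to the conductor-like model of toluene the 3-furyl member's barrier moves by +2.3 kcal/mol and the methylthio member's by +2.1 kcal/mol; the gap between the two, counted as the methylthio member's barrier less the 3-furyl member's, changes from +3.3 kcal/mol to +3.1 kcal/mol, by 0.2 kcal/mol. For the 522 pairs counted in this class, which 364 reactions make up, a barrier's move has a median size of 1.5 kcal/mol, a gap's move one of 0.3 kcal/mol, and eight of ten gaps move by no more than 0.6 kcal/mol; 284 of the pairs have a gap that is called in the gas phase: in the conductor-like model of toluene the order is kept in 258 of these, turned round in none and too close to call in 26; this pair is one of those counted. Turning to a further pair of the class, the gap in the gas phase carries over to the conductor-like model of toluene as it is, within 0.6 kcal/mol in eight cases of ten; the barriers themselves move at least twice as far: 1.5 kcal/mol in the median against 0.3 kcal/mol; what is counted is what the change of medium does to a pair's gap, not the error of the continuum model. Here the gap moves by 0.2 kcal/mol, which is within the allowance of 0.6 kcal/mol; the order of the two holds, with the 3-furyl member the lower in the gas phase as in the conductor-like model of toluene.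

How often such an estimate holds was counted on some computed cases of the class; for further cases it may hold less often.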